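`Fc1cc(F)cc([C:1]#[N+:2][CH2-:7])c1.C1CC[C:4](=[O:5])C1`

Note to self: read the drawing slowly. C1 carries an aryl ring with two fluorine atoms, both meta to C1, and it is triply bonded to N2. N2 has the formal plus charge and is joined to C7, a methylene end with the formal minus charge. So the first partner is `[CH2-][N+]#Cc1cc(F)cc(F)c1`. The second partner, `[O:5]=[C:4]1CCCC1`, is a ketone with a five-membered ring. Its carbonyl carbon is C4, flanked by a ring methylene on each side, and O5 is the oxygen on C4. Here is the step as drawn: `Fc1cc(F)cc([C:1]#[N+:2][CH2-:7])c1.C1CC[C:4](=[O:5])C1>>Fc1cc(F)cc([C:1]2=[N:2][CH2:7][O:5][C:4]23CCCC3)c1`.

The step drawn here, read from left to right, is a 1,3-dipolar cycloaddition of a nitrile ylide to a carbonyl group.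

Reading across the arrow, two bonds form, C1-C4 and C7-O5, while C1-N2 drops to a double bond and C4-O5 drops to a single bond. The product has a new five-membered ring holding one nitrogen and one oxygen, and the old carbocycle shares a single spiro carbon with it. In that drawn product C4 carries O5, C1 and its two ring methylenes, C1 keeps the aryl ring, and C7 sits between N2 and O5. N2 and C7 are drawn with formal charges gone.

Conventions for everything below: unless something else is named, an energy here is an electronic energy at B3LYP-D3(BJ)/def2-SVP in the gas phase and a barrier is counted from the complex of the two partners. Also, bond orders are Wiberg bond orders in the IAO basis. The path has a single stage.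

Now the path itself. The atom pairs to watch are C1 with C4 and C7 with O5. In the calculation, 25% into the stretch of the path in which the bonds change, the electronic energy at B3LYP-D3(BJ)/def2-SVP in the gas phase stands at 12.6 kcal/mol above the complex of the two partners; C1-C4 is 2.36 Å long (bond order 0.17), C7-O5 is 2.48 Å long (0.08).

Where does the transition state lie? The transition state is reached at 46% of the stretch of the path in which the bonds change. Judged by how far the bond changes have come at the transition state, 30% on average (under 40% early, over 60% late), the transition state is early; the per cent of the stretch says where it lies on the way, which is another measure.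

How high does the path stand there? The computed climb comes to a barrier of 15.3 kcal/mol in electronic energy above the complex of the two partners at B3LYP-D3(BJ)/def2-SVP in the gas phase. Beside it stands a barrier of 14.7 kcal/mol in electronic energy above the complex of the two partners at ωB97M-V/def2-TZVP//B3LYP-D3(BJ)/def2-SVP in the gas phase.

Back to C1-C4 and C7-O5 once more. Along the computed path, 51% into the stretch of the path in which the bonds change, the electronic energy at B3LYP-D3(BJ)/def2-SVP in the gas phase stands at 15.0 kcal/mol above the complex of the two partners; C1-C4 is 2.09 Å long (bond order 0.43), C7-O5 is 2.17 Å long (0.28). The path goes on beyond the point at 51% of that stretch: the energy there is still 54.1 kcal/mol above the minimum at the product end of the path. For the step as a whole, the calculation gives a reaction energy of -39.1 kcal/mol in electronic energy between the minima at the two ends of the path at B3LYP-D3(BJ)/def2-SVP in the gas phase. This step's reaction energy is better taken from ωB97M-V/def2-TZVP, which on the same geometries gives -47.2 kcal/mol.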